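Let us put it on the board and read what sits where: `C[S@@:8]([CH2:4][CH:2]=[CH2:5])=[N:7]S(=O)(=O)c1cccc(F)c1>>C[S:8][N:7](S(=O)(=O)c1cccc(F)c1)[CH2:5][CH:2]=[CH2:4]`. S8 carries a methyl group, the allyl chain through C4, and a double bond to N7. N7 carries the sulfonyl group with its fluorophenyl ring. In the allyl chain C2 stands in the middle, and C5 is the methylene end of the double bond. On the right of the arrow the same atoms are joined differently: S8 keeps its methyl group and a single bond to N7, N7 now carries C5, and C4 has become the methylene end. So C5-N7 forms and C4-S8 breaks, while C5-C2 drops to a single bond and C2-C4 rises to a double bond.

The step drawn here, read from left to right, is a [2,3] rearrangement of an allyl sulfilimine to an N-allyl sulfenamide.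

From these structures one would expect electrons to flow around S8, C4, C2, C5 and N7 in a single concerted motion, with no intermediate on the way. The forecaster concluded that the path should run in one stage. The forecaster reasoned that a polar sulfur-nitrogen double bond giving way to a single bond and a sturdy carbon-nitrogen bond should run clearly downhill. It reasoned that the transition state should therefore lie early and resemble the reactant. The forecaster expected C4-S8 to run ahead of C5-N7 because that bond should be long and weak and the loosening allyl fragment should gain some delocalization. The new bond would then tighten mainly beyond the transition state. The forecaster also guessed a barrier height from the flexible sulfur centre.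

Now we need two conventions on the board. The setting, unless another is named: electronic energy, B3LYP-D3(BJ)/def2-SVP, the gas phase, with a barrier measured from the minimum at the reactant end of the path. By bond order is meant the Wiberg bond order in the IAO basis.

Our eyes go to C5-N7 and C4-S8: at 3% of the stretch of the path in which the bonds change, the electronic energy at B3LYP-D3(BJ)/def2-SVP in the gas phase is 7.7 kcal/mol above the minimum at the reactant end of the path, with C5-N7 at 2.90 Å (bond order 0.04), C4-S8 at 1.96 Å (0.76).

Where on the stretch does the transition state lie? The transition state comes at 45% of the stretch of the path in which the bonds change. The blind forecast that the transition state would be early holds: early or late is judged here by the bond orders: on average the two forming and breaking bonds have come 38% of their way at the transition state (early under 40%, late over 60%), which makes it early; the place on the way, in per cent of the stretch, is a second measure.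

How high is that saddle point? The calculation gives a barrier of 24.9 kcal/mol in electronic energy above the minimum at the reactant end of the path at ωB97M-V/def2-TZVP//B3LYP-D3(BJ)/def2-SVP in the gas phase. Beside it stands a barrier of 14.5 kcal/mol in electronic energy above the minimum at the reactant end of the path at B3LYP-D3(BJ)/def2-SVP in the gas phase. The blind forecast of 19.0 kcal/mol for the barrier in electronic energy above the minimum at the reactant end of the path at B3LYP-D3(BJ)/def2-SVP in the gas phase proved 4.5 kcal/mol too high.

Do C4-S8 and C5-N7 change together or one after the other? The blind forecast that C4-S8 would change before C5-N7 along the path holds: along the path C4-S8 changes before C5-N7. Taking the two bonds one by one, C4-S8 has made half of its change by 44% of the stretch of the path in which the bonds change, and C5-N7 has made half of its change by 67% of that stretch. At the saddle point itself, C4-S8 is further along than C5-N7 at the transition state.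

And the shape of the whole path? The blind forecast that the path would run in one stage holds: the path runs in one stage.

We return to C5-N7 and C4-S8: at 76% of the stretch of the path in which the bonds change, the electronic energy at B3LYP-D3(BJ)/def2-SVP in the gas phase is 7.7 kcal/mol above the minimum at the reactant end of the path, with C5-N7 at 1.94 Å (bond order 0.61), C4-S8 at 2.70 Å (0.14).

At 76% of that stretch the path is not yet at its end: the energy there lies 32.1 kcal/mol above the minimum at the product end of the path. The step has a -24.4 kcal/mol reaction energy in electronic energy between the minima at the two ends of the path at B3LYP-D3(BJ)/def2-SVP in the gas phase. A basis as small as def2-SVP describes oxidised sulfur poorly. With the geometries unchanged, a better level, ωB97M-V/def2-TZVP, gives this step a reaction energy of -17.0 kcal/mol.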